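Which bonds have to be made and broken in `CC/[N:6]=[CH:9]/[CH:8]=[CH:4]\[CH3:7]>>CC[NH:6]/[CH:9]=[CH:8]\[CH:4]=[CH2:7]`? H7-N6 has to be made and H7-C7 has to be broken.

The step drawn here, read from left to right, is a [1,5] sigmatropic shift of hydrogen from a methyl group, cis to the imine carbon and facing the lone pair of nitrogen, to the nitrogen of a 1-azadiene, giving a dienamine.

What sits at the reacting atoms in the reactant? N6 bears an ethyl group and is double-bonded to C9, which carries one hydrogen. C9 is joined by a single bond to C8, and C8 is double-bonded to C4. C4 bears C7, the methyl carbon that holds H7.

What is new in the product? N6 bears the former H7, and C7 has become a methylene end. C7-C4 rises to a double bond and C8-C9 rises to a double bond, while C4-C8 drops to a single bond and C9-N6 drops to a single bond.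

On geometries from B3LYP-D3(BJ)/def2-SVP throughout: electronic energies in the gas phase, with barriers from the reactant at its lowest located minimum. This step's barrier reads 28.6 kcal/mol at M06-2X/def2-TZVP and 29.5 kcal/mol at ωB97M-V/def2-TZVP, a move by +0.9 kcal/mol. For that change the class's median is +0.5 kcal/mol over 193 steps computed alike; eight of ten lie between +0.2 kcal/mol and +0.8 kcal/mol; this step lies over the upper end of that span. For a next step of this class computed alike, add the class's median to its barrier at M06-2X/def2-TZVP and allow 0.3 kcal/mol either way for the barrier at ωB97M-V/def2-TZVP: eight of ten or more of the counted steps lay inside. Left as it stands, this step's 28.6 kcal/mol at M06-2X/def2-TZVP lies 0.9 kcal/mol from its barrier at ωB97M-V/def2-TZVP; the sum comes to 29.1 kcal/mol with the median, 0.4 kcal/mol away: outside the allowance. This step is one of the 193 steps counted.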